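Which hydrogen does the oxygen on selenium reach for in `C[Se@@:10](=[O:3])[C:7](C)([CH3:6])[CH2:1]C1CC1`: one on a methyl group, or one on the methylene group?

Start with what the drawing gives you. Se10 carries O3, a methyl group and C7. C7 carries two methyl groups and a methylene carbon, and that methylene carbon bears a three-membered cyclopropyl ring. So C7 has two kinds of neighbour with hydrogens to offer, and one reactant opens two paths.

The methyl hydrogen path is drawn as `C[Se@@:10](=[O:3])[C:7](C)(CC1CC1)[CH3:6]>>C[Se:10][OH:3].C[C:7](CC1CC1)=[CH2:6]`. Here H6-O3 forms, H6-C6 breaks, C7-Se10 breaks, O3-Se10 drops from a double to a single bond and C6-C7 gains double-bond character. The products are `C[Se]O` and the terminal alkene `C=C(C)CC1CC1`. The methylene hydrogen path is drawn as `C[Se@@:10](=[O:3])[C:7](C)(C)[CH2:1]C1CC1>>C[Se:10][OH:3].C[C:7](C)=[CH:1]C1CC1`. Here H1-O3 forms, H1-C1 breaks, C7-Se10 breaks, O3-Se10 drops from a double to a single bond and C1-C7 gains double-bond character. The selenium product is again `C[Se]O`, and the alkene is `CC(C)=CC1CC1`, with the cyclopropyl ring directly on its double bond.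

What would one expect from these structures alone? The forecaster reasoned that a secondary carbon like C1 would hold its hydrogen by a weaker bond. It argued that the new double bond at C1 would be trisubstituted and conjugated with the cyclopropyl ring. The forecaster thought that this stabilisation would already be felt at the transition state. The methyl path should build a terminal alkene with no such help. Against this, the forecaster expected an eclipsing cost on the methylene path, with the cyclopropyl group near a methyl on C7 and near the methyl on selenium. It judged that the advantages would outweigh that cost. The forecaster expected that the methylene hydrogen path would have the lower barrier.

Unless the sentence names something else, read every energy as electronic energy at ωB97M-V/def2-TZVP on geometries from B3LYP-D3(BJ)/def2-SVP in the gas phase and every barrier as measured from the reactant at its lowest located minimum. The blind forecast that the methylene hydrogen path would have the lower barrier does not hold: the barrier in electronic energy above the reactant at its lowest located minimum at ωB97M-V/def2-TZVP//B3LYP-D3(BJ)/def2-SVP in the gas phase on the methylene hydrogen path, 26.2 kcal/mol, and that on the methyl hydrogen path, 26.6 kcal/mol, are about the same.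

Now let us look inside the two saddle points. For what comes next, by bond order is meant the Wiberg bond order in the IAO basis, by charge the IAO charge, at B3LYP-D3(BJ)/def2-SVP. Take the methyl hydrogen path: H6-O3 has made 43% of its change in bond order at the transition state of the methyl hydrogen path, and H6-C6 has made 44% of its change in bond order. H6-C6 and H6-O3 are about equally far along at the transition state of the methyl hydrogen path. Turn to the methylene hydrogen path: H1-O3 has made 43% of its change in bond order at the transition state of the methylene hydrogen path, and H1-C1 has made 44% of its change in bond order. At the transition state of the methylene hydrogen path, H1-C1 and H1-O3 are about equally far along. The transition state is central in both paths. The two paths are about the same in the share of its change in bond order that C7-Se10 has made, the charge on C7, the charge on Se10 and the charge on O3, all at the transition state.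

Now the two atoms of the bond to hydrogen that breaks. The calculation shows a charge of 0.22 e on H6 at the transition state of the methyl hydrogen path and a charge of -0.44 e on C6. Next to them stand a charge of 0.22 e on H1 at the transition state of the methylene hydrogen path and a charge of -0.28 e on C1.

And the verdict on the two paths? Setting them side by side, the barrier in electronic energy above the reactant at its lowest located minimum at ωB97M-V/def2-TZVP//B3LYP-D3(BJ)/def2-SVP in the gas phase of the methyl hydrogen path and that of the methylene hydrogen path lie 0.4 kcal/mol apart, which counts as about the same. The methylene hydrogen path and the methyl hydrogen path lie too close to name a winner.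

Turning from the saddle points to the finished products, the reaction energy in electronic energy between the separate, relaxed molecules of the two sides at ωB97M-V/def2-TZVP//B3LYP-D3(BJ)/def2-SVP in the gas phase on the methyl hydrogen path, 3.7 kcal/mol, is higher than that on the methylene hydrogen path, 1.9 kcal/mol. One further pair of barriers comes from the method behind the geometries: the barrier in electronic energy above the reactant at its lowest located minimum at B3LYP-D3(BJ)/def2-SVP in the gas phase on the methyl hydrogen path, 18.9 kcal/mol, is higher than that on the methylene hydrogen path, 16.8 kcal/mol.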